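Look at the drawing with me: `C/[CH:8]=[CH:7]/[CH:6]=[CH:9]\[C:4](Br)=[C:5]=O>>C[C@@H:8]1[CH:7]=[CH:6][CH:9]=[C:4](Br)[C:5]1=O`. What sits on the reacting atoms? At one end of the open chain, C8 carries a methyl group and one hydrogen. At the other end, C5 carries the oxygen and no hydrogen, and you can see that it is double-bonded both to that oxygen and to its neighbour C4. And what sits next to them? C4 carries a bromine atom, while C7, the neighbour of C8, carries one hydrogen. C6 and C9 also carry one hydrogen each, so the methyl group, the bromine atom and the oxygen are the three groups on this chain. Now read the right-hand side of the drawing, `C[C@@H]1C=CC=C(Br)C1=O`: the chain has gone and a six-membered ring stands in its place.

As drawn, from left to right, this step is a six-electron ring closure of a dienylketene to a cyclohexa-2,4-dienone.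

Which bond is new? Follow the chain from C8 through C7, C6, C9 and C4 to C5, and you reach the two atoms that the new bond joins: C5-C8 forms, so the ring closes. Does any connection go? Every pair of atoms joined in the reactant stays joined in the product, so the drawing shows one bond gained and none lost. What happens to the rest of the chain, then? The double bonds shift. C7-C8 drops to a single bond, and C9-C6 drops to a single bond as well. C6-C7 rises to a double bond, and so does C4-C9. C5-C4 drops to a single bond, while the oxygen stays double-bonded to C5.

Where does that leave the groups? C5 is now the carbonyl carbon of the ring, with C4 on one side and C8 on the other. The bromine atom stays on C4, which is now a ring carbon double-bonded to C9 and stands right beside that carbonyl. The methyl group stays on C8, which stands beside the carbonyl on the other side. C8 now has four different neighbours, the methyl group, its hydrogen, C7 and C5, and the product is drawn with that centre's configuration specified.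

How far a bond has come means the share that it has made of its change in Wiberg bond order between the path's two ends; energies are electronic, at B3LYP-D3(BJ)/def2-SVP, in the gas phase, counted from the minimum at the reactant end of the path. The step has a barrier of 3.1 kcal/mol and a reaction energy of -31.7 kcal/mol. The saddle point has C5-C8 at 2.27 Å (bond order 0.24). There the forming bond has come 22% of its way; in its class, 176 steps computed alike, the median is 26% and eight of ten lie between 24% and 29%: this step lies under the lower end of that span. Halved at the median of their reaction energies, -29.4 kcal/mol, these steps show a median of 25% at the saddle points of the more downhill half and of 28% in the other half: in this class the bonds have come less far at the saddle points of the more downhill steps; this step is of the more downhill half. Taken class by class, 167 classes computed alike: the classes' saddle points lie at a median of 26% in the third with the most downhill median reaction energies (-107.9 kcal/mol to -35.0 kcal/mol), 39% in the middle third, 51% in the third at the uphill end (-7.8 kcal/mol to +38.4 kcal/mol); this step's class, at -29.4 kcal/mol, belongs to the middle third; for related steps textbooks know this direction, the more downhill the earlier the saddle point, as the Hammond postulate. In this step's class the bonds have come within 3 points of the class's median in eight of ten or more of the steps: so much to allow for on a next step of the class; less far the more downhill that next step is.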